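How far along its path does the saddle point of this step lie, and where does that position stand among the steps of its class?

At the reactant end of the path, before any bond has started to change, stands the cyclic ketone `COC(=O)[C:2]1=[C:3](c2ccc([N+](=O)[O-])cc2)[CH2:4][C:5](=[O:9])[CH2:8]1`, and the step as drawn runs `COC(=O)[C:2]1=[C:3](c2ccc([N+](=O)[O-])cc2)[CH2:4][C:5](=[O:9])[CH2:8]1>>COC(=O)[C:2]([C:3](c1ccc([N+](=O)[O-])cc1)=[CH2:4])=[CH2:8].[C-:5]#[O+:9]`. As drawn, from left to right, this step is a cheletropic loss of carbon monoxide from a cyclic ketone to a diene.

The answer starts from the ring of the reactant. Five atoms make up that ring: C2, C3, C4, C5 and C8. C5 is the carbonyl carbon, joined to O9 by a double bond, and it carries no substituent beyond O9 and its two ring neighbours. On either side of C5 stands a methylene carbon, C4 on one side and C8 on the other, each with two hydrogens and no other group. The ring's carbon-carbon double bond joins C2 and C3; C3 is bonded to C4, and C2 is bonded to C8. C2 bears the methyl ester group, attached through the ester's carbonyl carbon. C3 bears the para-nitrophenyl group, attached through a carbon of its benzene ring.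

Now the changes, read from the two sides of the reaction. C4-C5 breaks and C8-C5 breaks. These are the two bonds that hold C5 in the ring, and with them gone C5 and O9 stand apart as carbon monoxide, `[C-:5]#[O+:9]`, drawn with a formal negative charge on C5 and a formal positive charge on O9. C5-O9 rises to a triple bond. No bond forms between atoms that are unbonded in the reactant. The four remaining ring carbons make an open chain, C4, C3, C2, C8, and the double bonds along it shift: C4-C3 rises to a double bond, C2-C8 rises to a double bond, and C3-C2 drops to a single bond. The chain is the diene `[CH2:8]=[C:2]([C:3](=[CH2:4])c1ccc([N+](=O)[O-])cc1)C(=O)OC`. C4 and C8 are its two methylene ends. The methyl ester group remains on C2 and the para-nitrophenyl group remains on C3, the two inner carbons of the diene.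

How far a bond has come means the share that it has made of its change in Wiberg bond order between the path's two ends; energies are electronic, at B3LYP-D3(BJ)/def2-SVP, in the gas phase, counted from the minimum at the reactant end of the path. The barrier comes to 53.7 kcal/mol, the reaction energy to +28.1 kcal/mol. The saddle point has C4-C5 at 2.19 Å (bond order 0.36) and C8-C5 at 2.08 Å (bond order 0.43). On the mean the two breaking bonds have come 59% of their way at the saddle point; the 333 steps of its class computed alike show a median of 58%, eight of ten between 56% and 60%: this step lies at the upper edge of that span, within a point of its end. Cut in two at their median reaction energy, +28.4 kcal/mol, these steps stand so: the less uphill half has its saddle points at a median of 57%, the other half at 58%: within a point of each other: in this class the two halves do not part; this step is of the less uphill half. Over 87 classes computed alike the classes' saddle points lie at a median of 27% in the most downhill third of the classes, by their median reaction energies (-107.9 kcal/mol to -31.5 kcal/mol), of 39% in the middle third and of 51% in the third at the uphill end (-9.5 kcal/mol to +39.7 kcal/mol); this step's class, at +28.4 kcal/mol, stands in the last third; for related steps textbooks know this direction, the more downhill the earlier the saddle point, as the Hammond postulate. Within 2 points of the median of this step's class: there lie eight of ten or more of its steps, and so much a next step of the class has to allow for. With the geometries unchanged, a better level, ωB97M-V/def2-TZVP, gives this step a reaction energy of +23.0 kcal/mol. At ωB97M-V/def2-TZVP the median reaction energy for this step's class would be about +24 kcal/mol in place of +28.4 kcal/mol.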